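`C[C:10]#[N+:9][O-:4].O=C1C=CC(=O)N1C[CH:2]=[CH2:6]`
`C[C:10]#[N+:9][O-:4].C=CCN1C(=O)[CH:5]=[CH:8]C1=O`

Notes to self, starting with the drawing. The nitrile oxide `C[C:10]#[N+:9][O-:4]` has a methyl group on C10, C10 is bonded to N9, and N9 carries O4, with a formal plus on N9 and a formal minus on O4. The partner `C=CCN1C(=O)C=CC1=O` has two carbon-carbon double bonds. One lies between C2 and C6 in the allyl group: C2 bears a methylene that runs to the imide nitrogen, and C6 is the bare terminal carbon. The other lies between C5 and C8 inside the five-membered imide ring, where each of the two carbons sits next to a carbonyl group.

So the fork has three branches, and each one forms two new bonds to the same dipole. Path 1 forms C10-C6 and O4-C2, giving `C[C:10]1=[N:9][O:4][C@@H:2](CN2C(=O)C=CC2=O)[CH2:6]1`, with C2 next to oxygen in the new ring. Path 2 forms C10-C2 and O4-C6 on the same double bond, giving `C[C:10]1=[N:9][O:4][CH2:6][C@H:2]1CN1C(=O)C=CC1=O`. Path 3 forms C10-C5 and O4-C8, giving `C=CCN1C(=O)[C@@H:5]2[C:10](C)=[N:9][O:4][C@@H:8]2C1=O`, and the allyl group stays on the imide nitrogen.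

The forecaster reasoned that the filled orbital of the dipole would interact mainly with the empty orbital of the alkene. It reasoned that the two carbonyl groups would make that empty orbital very low at the ring double bond. It also expected that the rigid ring would give up little in geometry on the way to the transition state. The forecaster expected that path 3 would have the lowest barrier. The allyl double bond was thought to be electronically ordinary. The forecaster reasoned that C6 would have the larger orbital coefficient and would be open to approach. It argued that C10 should bond there and that O4 should close onto C2. The forecaster judged that path 1 would have a clearly lower barrier than path 2, and it expected a poorer orbital match at both ends on path 2.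

What follows is electronic energy at ωB97M-V/def2-TZVP on geometries from B3LYP-D3(BJ)/def2-SVP in the gas phase wherever nothing else is named, with each barrier counted from the separated molecules. The blind forecast that the barriers would rise in the order path 3, path 1 and path 2 holds: in rising order of the barrier in electronic energy above the separated molecules at ωB97M-V/def2-TZVP//B3LYP-D3(BJ)/def2-SVP in the gas phase: path 3, 7.5 kcal/mol; path 1, 11.4 kcal/mol; path 2, 13.3 kcal/mol.

Path 3 is favoured over path 1, of the paths computed. In numbers, the barrier in electronic energy above the separated molecules at ωB97M-V/def2-TZVP//B3LYP-D3(BJ)/def2-SVP in the gas phase of path 3 lies 3.9 kcal/mol below that of path 1. Against the reversed orientation on the allyl group, the barrier in electronic energy above the separated molecules at ωB97M-V/def2-TZVP//B3LYP-D3(BJ)/def2-SVP in the gas phase of path 3 lies 5.8 kcal/mol below that of path 2.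

Now the saddle points themselves. In each one the reacting atoms form a ring of five atoms. One convention for this part: the charges are IAO charges and the bond orders are of Wiberg's kind, in the IAO basis, at B3LYP-D3(BJ)/def2-SVP. The transition state is early in all three paths.

Take the allyl double bond with C10 going to C6. On average the two forming bonds stand at 28% of their change in bond order at the transition state of path 1. The carbons of the former double bond carry -0.30 e on C6 and -0.11 e on C2. The dipole ends stand at 0.06 e on C10 and -0.35 e on O4.

Turn to the reversed orientation, with C10 going to C2. On average the two forming bonds stand at 28% of their change in bond order at the transition state of path 2. Here the former double bond has -0.17 e on C2 and -0.24 e on C6. The dipole ends carry 0.04 e on C10 and -0.33 e on O4.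

Then the ring double bond. On average the two forming bonds stand at 28% of their change in bond order at the transition state of path 3. Its two carbons carry -0.21 e on C5 and -0.15 e on C8. The dipole ends stand at 0.07 e on C10 and -0.29 e on O4.

On the balance between the two new bonds, in rising order of the synchronicity at the transition state: path 1, 0.83; path 3, 0.89, and path 2, 0.92, about the same.

The same saddle points also have barriers at the level of their own geometries. There the calculation has a barrier on path 1 of 6.2 kcal/mol in electronic energy above the separated molecules at B3LYP-D3(BJ)/def2-SVP in the gas phase. Next comes a barrier on path 2 of 7.7 kcal/mol in electronic energy above the separated molecules at B3LYP-D3(BJ)/def2-SVP in the gas phase. Then comes a barrier on path 3 of 2.6 kcal/mol in electronic energy above the separated molecules at B3LYP-D3(BJ)/def2-SVP in the gas phase.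

Now the reaction energies: in rising order of the reaction energy in electronic energy between the separate, relaxed molecules of the two sides at ωB97M-V/def2-TZVP//B3LYP-D3(BJ)/def2-SVP in the gas phase: path 1, -52.6 kcal/mol; path 2, -50.9 kcal/mol; path 3, -49.3 kcal/mol. Does the reaction energy go along with the barrier here?

Among the three paths, in two of the three pairs that differ in both, the lower barrier in electronic energy above the separated molecules at ωB97M-V/def2-TZVP//B3LYP-D3(BJ)/def2-SVP in the gas phase goes with the higher reaction energy between the separate, relaxed molecules of the two sides, in the other one with the lower: the two do not go one way together.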